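What happens to the atoms in this step, and what should I allow for on the barrier of a next step of its class?

Start with the drawing: `C1COC(/[N:1]=[CH:4]/[CH:9]=[CH:6]\[O:5][SiH3:2])O1>>C1COC([N:1]([SiH3:2])/[CH:4]=[CH:9]\[CH:6]=[O:5])O1`. On the left, O5 carries the silyl group, with three hydrogens on Si2, and C6 stands next to O5. N1 carries a carbon of a saturated ring as its substituent, and C4 stands next to N1. That ring has five members, two oxygens and three carbons, and its carbon on nitrogen lies between the two oxygens. C4, C9 and C6 each bear one hydrogen, and they link N1 to O5 through a chain with double bonds at N1-C4 and C9-C6. As drawn, from left to right, this step is a 1,5-shift of a silyl group from oxygen to nitrogen. The N1-Si2 bond forms and the O5-Si2 bond breaks. Along the chain, C4-C9 rises to a double bond and C6-O5 rises to a double bond, N1-C4 drops to a single bond and C9-C6 drops to a single bond. In the product N1 bears the silyl group, and C6 with O5 is an aldehyde group.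

Barriers from the reactant at its lowest located minimum, in electronic energy, in the gas phase, on geometries optimised at B3LYP-D3(BJ)/def2-SVP. The barrier of this step: 18.7 kcal/mol at B3LYP-D3(BJ)/def2-SVP; 18.8 kcal/mol at B3LYP-D3(BJ)/def2-TZVP; the move, +0.1 kcal/mol. Among the 64 steps of its class computed alike the median move is +1.1 kcal/mol; between +0.7 kcal/mol and +3.0 kcal/mol lie eight of ten: this step lies under the lower end of that span. Here the allowance outweighs the class's median move, +1.1 kcal/mol; for a next step computed alike expect the barrier at B3LYP-D3(BJ)/def2-TZVP within 1.9 kcal/mol of its barrier at B3LYP-D3(BJ)/def2-SVP plus the class's median: of the steps counted, eight of ten or more bear that out. 0.1 kcal/mol is this step's miss with nothing added, 1.0 kcal/mol its miss with the median added (18.7 kcal/mol gives 19.8 kcal/mol, against 18.8 kcal/mol at B3LYP-D3(BJ)/def2-TZVP); the second is within the allowance; here the barrier at B3LYP-D3(BJ)/def2-SVP taken as it is lies nearer than the sum; the allowance is the longer of the span's two sides from the median, so a step beyond the end nearer the median can still lie within the allowance. The 64 steps counted include this step.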